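`C1CCC(CC[S@@H+:8][SiH2-:4])C1>>C1CCC(CC[S:8][SiH3:4])C1`

`Fc1ccccc1CC[S@H+:8][SiH2-:4]>>Fc1ccccc1CC[S:8][SiH3:4]`

The two reactions drawn here belong to one class: read from left to right, each is a shift of a hydrogen from sulfur to silicon in the Lewis adduct of a silylene with a single thiol molecule, the second half of the insertion into the S-H bond, computed in the gas phase.

One swap separates the two drawings: the cyclopentyl member has a cyclopentyl group at the end of its carbon chain, and the 2-fluorophenyl member has a 2-fluorophenyl group in that spot. The cyclopentyl group is a saturated five-membered carbon ring, bonded through one ring carbon. The 2-fluorophenyl group is a benzene ring with fluorine on the ring carbon next to the one holding the chain. The rest of the drawing is identical, so one description does for both. Each reactant has S8 carrying a formal plus charge and three bonds: to the chain, to Si4 and to H8. Si4 carries a formal minus charge and two unnamed hydrogens. The Si4-H8 bond forms and the S8-H8 bond breaks. Each product is neutral, with S8 bonded to the chain and to Si4, and with Si4 holding three hydrogens, the former H8 among them. Two methylene carbons lie between S8 and the changed group. Note for later: that group sits further off, on neither reacting atom and on no atom next to one.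

Electronic energy and the gas phase apply to every barrier here; no lower barrier is named where the two lie within 1.0 kcal/mol; the geometries come from B3LYP-D3(BJ)/def2-SVP for both levels; the zero of both barriers is the reactant at its lowest located minimum. At B3LYP-D3(BJ)/def2-SVP, the cyclopentyl member has a barrier of 15.4 kcal/mol and the 2-fluorophenyl member one of 18.9 kcal/mol; the gap is 3.5 kcal/mol, and the lower barrier is the cyclopentyl member's. For the cyclopentyl member the barrier at B3LYP-D3(BJ)/def2-TZVP is 16.5 kcal/mol, for the 2-fluorophenyl member it is 19.7 kcal/mol, a gap of 3.2 kcal/mol with the cyclopentyl member as the lower. The change from B3LYP-D3(BJ)/def2-SVP to B3LYP-D3(BJ)/def2-TZVP moves the cyclopentyl member's barrier by +1.1 kcal/mol and the 2-fluorophenyl member's by +0.8 kcal/mol; the gap, the 2-fluorophenyl member's barrier less the cyclopentyl member's, goes from +3.5 kcal/mol to +3.2 kcal/mol: a move of 0.3 kcal/mol. Across 123 counted pairs of 117 reactions in this class, a barrier's move has a median size of 1.3 kcal/mol, a gap's move one of 0.2 kcal/mol, and eight of ten gaps move by no more than 0.4 kcal/mol; taken over the 50 pairs whose gap is called at B3LYP-D3(BJ)/def2-SVP: the same order at B3LYP-D3(BJ)/def2-TZVP in 41, the other order in none, too close to call in 9; this pair is one of those counted. As for a further pair of this class, the gap at B3LYP-D3(BJ)/def2-TZVP is usually found within 0.4 kcal/mol of the gap at B3LYP-D3(BJ)/def2-SVP; a single barrier is another matter: its median move, 1.3 kcal/mol, is at least twice the gap's, 0.2 kcal/mol; what is counted is what the change of level does to a pair's gap, not the error of either level. Worked on this pair: a move of 0.3 kcal/mol, within the allowance of 0.4 kcal/mol; the pair's order holds: the cyclopentyl member has the lower barrier at B3LYP-D3(BJ)/def2-SVP and at B3LYP-D3(BJ)/def2-TZVP.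

How often such an estimate holds was counted on some computed cases of the class; for further cases it may hold less often.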